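`C1COC(C[CH2:4][N+:5]#[C-:2])O1>>C1COC(C[CH2:4][C:2]#[N:5])O1`

`C1CCC(C[CH2:4][N+:5]#[C-:2])C1>>C1CCC(C[CH2:4][C:2]#[N:5])C1`

As drawn, from left to right, either reaction is a rearrangement of an isocyanide to a nitrile.

One group is changed: the 1,3-dioxolan-2-yl member carries a five-membered ring of three carbons and two oxygens, and the cyclopentyl member carries a five-membered ring of carbon alone in its place. In the 1,3-dioxolan-2-yl member, the chain is attached to the ring carbon between the two oxygens. Each ring holds a two-carbon chain, and the end carbon of that chain, C4, is bonded to N5 of an isocyanide unit whose terminal atom is C2. As drawn, N5 has a formal plus charge and C2 a formal minus charge. In both members, the C4-C2 bond forms and the C4-N5 bond breaks. The changed group stands on neither of these atoms and next to neither: one methylene carbon separates it from C4. The products are nitriles, with N5 as the terminal atom on C2 and the ring unchanged.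

A barrier means, for both members, the height above the reactant at its lowest located minimum; no structure is optimised anew for either level: the geometries are those of B3LYP-D3(BJ)/def2-SVP; gaps of 1.0 kcal/mol or less are left uncalled; all barriers here are electronic energies in the gas phase. At B3LYP-D3(BJ)/def2-SVP, the 1,3-dioxolan-2-yl member has a barrier of 44.2 kcal/mol and the cyclopentyl member one of 43.1 kcal/mol; the cyclopentyl member's is the lower by 1.1 kcal/mol. The 1,3-dioxolan-2-yl member comes to a barrier of 40.5 kcal/mol at B3LYP-D3(BJ)/def2-TZVP, the cyclopentyl member to one of 39.9 kcal/mol: 0.6 kcal/mol apart, and so too close to call. The change from B3LYP-D3(BJ)/def2-SVP to B3LYP-D3(BJ)/def2-TZVP moves the 1,3-dioxolan-2-yl member's barrier by -3.7 kcal/mol and the cyclopentyl member's by -3.2 kcal/mol; the gap between the two, counted as the cyclopentyl member's barrier less the 1,3-dioxolan-2-yl member's, changes from -1.1 kcal/mol to -0.6 kcal/mol, by 0.5 kcal/mol. Over 134 counted pairs, made of 132 reactions of this class, a single barrier moves by a median of 2.8 kcal/mol, the gap of a pair by a median of 0.1 kcal/mol, signs left aside; eight of ten gaps stay within 0.2 kcal/mol; counted over the 17 pairs whose gap is called at B3LYP-D3(BJ)/def2-SVP: the same order at B3LYP-D3(BJ)/def2-TZVP in 12, the other order in none, too close to call in 5; this pair is one of those counted. Should a further pair of this class come up, the estimate of the gap at B3LYP-D3(BJ)/def2-TZVP is the gap at B3LYP-D3(BJ)/def2-SVP, to within 0.2 kcal/mol in eight cases of ten; against a gap's 0.1 kcal/mol, a barrier's own median move is 2.8 kcal/mol: twice as much or more; the 0.2 kcal/mol comes from the spread of the gaps' moves and says nothing of the error of either level. Here the gap moves by 0.5 kcal/mol, which is beyond the allowance of 0.2 kcal/mol; the pair's order, called at B3LYP-D3(BJ)/def2-SVP, comes too close to call at B3LYP-D3(BJ)/def2-TZVP.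

How often such an estimate holds was counted on some computed cases of the class; for further cases it may hold less often.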